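A: In `C/[CH:8]=[CH:1]/[CH-:6][N+:3](c1cccc(F)c1)=[CH2:2]>>C[C@H:8]1[CH2:2][N:3](c2cccc(F)c2)[CH:6]=[CH:1]1` the one bond to make is C2-C8, and none is drawn as breaking.

B: What else has to change in the drawing?

A: C6-C1 rises to a double bond. N3-C2 drops to a single bond. C1-C8 drops to a single bond.

B: And the atoms at the two ends of the new bond?

A: C2 is the methylene end on N3. C8 is the chain end that bears the methyl group. The reactant is drawn open, with a formal plus charge on N3 and a formal minus charge on C6. The product is drawn neutral, as a five-membered ring holding one nitrogen. The fluorinated benzene ring stays on N3 in both drawings.

A: As drawn, from left to right, this step is a 1,5-electrocyclisation of a C-vinyl azomethine ylide.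

B: Then the questions are plain. How high is the saddle point on the way to that ring? From which minimum does one count it? Does the number stay put when the functional and the basis set change, or when a continuum medium comes in?

A: The convention comes first. The setting, unless another is named: electronic energy, ωB97M-V/def2-TZVP//B3LYP-D3(BJ)/def2-SVP, the gas phase, with a barrier measured from the reactant at its lowest located minimum. The calculation finds a barrier that comes to 7.3 kcal/mol in electronic energy above the reactant at its lowest located minimum at ωB97M-V/def2-TZVP//B3LYP-D3(BJ)/def2-SVP in the gas phase.

B: The path itself begins at a minimum of its own. How high is the saddle point from there?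

A: That count gives a barrier that comes to 7.7 kcal/mol in electronic energy above the minimum at the reactant end of the path at ωB97M-V/def2-TZVP//B3LYP-D3(BJ)/def2-SVP in the gas phase.

B: Now keep the geometries and change the method. What comes out?

A: With the saddle point and the minima on both sides kept as optimised at B3LYP-D3(BJ)/def2-SVP, the barrier in electronic energy above the reactant at its lowest located minimum in the gas phase comes to 8.9 kcal/mol at B3LYP-D3(BJ)/def2-SVP, 9.3 kcal/mol at B3LYP-D3(BJ)/def2-TZVP, 9.1 kcal/mol at M06-2X/def2-TZVP, 7.9 kcal/mol at PBE0-D3(BJ)/def2-SVP and 7.3 kcal/mol at ωB97M-V/def2-TZVP.

B: Take each against the method that made the geometries. What does the same functional do with the bigger basis set?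

A: Set against B3LYP-D3(BJ)/def2-SVP, B3LYP-D3(BJ)/def2-TZVP//B3LYP-D3(BJ)/def2-SVP moves the barrier, counted from the reactant at its lowest located minimum, by 0.4 kcal/mol: the two values count as about the same; both barriers are in electronic energy in the gas phase.

B: And the other functional on that bigger basis set?

A: Set against B3LYP-D3(BJ)/def2-SVP, M06-2X/def2-TZVP//B3LYP-D3(BJ)/def2-SVP moves the barrier, counted from the reactant at its lowest located minimum, by 0.2 kcal/mol: the two values count as about the same; both barriers are in electronic energy in the gas phase.

B: And the functional that keeps the smaller basis set?

A: Set against B3LYP-D3(BJ)/def2-SVP, PBE0-D3(BJ)/def2-SVP//B3LYP-D3(BJ)/def2-SVP moves the barrier, counted from the reactant at its lowest located minimum, by 1.0 kcal/mol: the two values count as about the same; both barriers are in electronic energy in the gas phase.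

B: Now the medium. What does the first solvent do under its first continuum model?

A: Going from the gas phase to a conductor-like polarizable continuum model of acetonitrile at B3LYP-D3(BJ)/def2-SVP, in electronic energy, moves the barrier, counted from the reactant at its lowest located minimum, by 0.2 kcal/mol: the two values count as about the same.

B: And under its second model?

A: Going from the gas phase to the SMD (solvation model based on density) continuum model of acetonitrile at B3LYP-D3(BJ)/def2-SVP, in electronic energy, moves the barrier, counted from the reactant at its lowest located minimum, by 0.5 kcal/mol: the two values count as about the same.

B: What about the other solvent, under the same two models?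

A: Going from the gas phase to a conductor-like polarizable continuum model of toluene at B3LYP-D3(BJ)/def2-SVP, in electronic energy, moves the barrier, counted from the reactant at its lowest located minimum, by 0.1 kcal/mol: the two values count as about the same. The second model brings us to the last of these: going from the gas phase to the SMD (solvation model based on density) continuum model of toluene at B3LYP-D3(BJ)/def2-SVP, in electronic energy, moves the barrier, counted from the reactant at its lowest located minimum, by 0.1 kcal/mol: the two values count as about the same.

B: Where does the step lead, once the ring stands?

A: The step shows a -43.3 kcal/mol reaction energy in electronic energy between the minima at the two ends of the path at B3LYP-D3(BJ)/def2-SVP in the gas phase. The path ends with a -49.6 kcal/mol reaction energy in electronic energy between the minima at the two ends of the path at ωB97M-V/def2-TZVP//B3LYP-D3(BJ)/def2-SVP in the gas phase.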